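The case is best approached from the drawn structures. In the reactant `C=[C:1]([N:2]=[O:4])[CH2:9]C`, C1 is an alkene carbon that carries three things: a terminal methylene group through a double bond, the nitroso nitrogen N2, and the methylene carbon C9 of an ethyl group. N2 is doubly bonded to O4 and has no other substituent. In the product `C=[C:1]=[N+:2]([O-:4])[CH2:9]C` the ethyl group sits on nitrogen, N2 bears a formal positive charge and O4 a formal negative one, and C1 has become the middle carbon of a cumulated chain that runs from the terminal methylene group to N2. Two bonds to C9 are therefore at stake: C9-C1 breaks and C9-N2 forms. Meanwhile N2-O4 drops to a single bond and C1-N2 rises to a double bond. Three labelled atoms, C1, N2 and C9, make up the ring of the transition state; O4 lies outside it.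

What would one anticipate from these drawings alone? The forecaster reasoned that an alkyl group migrating in a neutral closed-shell molecule should be costly, since the migrating carbon would have to be shared between two centres. It reasoned further that the receiving nitrogen would offer no cationic or carbenic centre to pull the group across. The forecaster judged the product to be a charge-separated cumulene above a conjugated reactant, and it inferred that the transition state should lie late. On the sequence, the forecaster argued that C9-C1 would have to stretch before N2 could bind C9, and it thought the lone pair and the oxygen on N2 would repel the incoming carbon at the start. The forecaster pictured no intermediate for a shift over three centres, so the path was expected to run in one stage.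

Two conventions are needed before following the path: energies are given in electronic energy at B3LYP-D3(BJ)/def2-SVP in the gas phase, unless something else is named, and a barrier is counted from the minimum at the reactant end of the path, and bond orders are Wiberg bond orders in the IAO basis.

The place to look on the reactant side of the summit is the pair of bonds that C9 makes to its two neighbours. 26% into the stretch of the path in which the bonds change, the electronic energy at B3LYP-D3(BJ)/def2-SVP in the gas phase stands at 54.3 kcal/mol above the minimum at the reactant end of the path; C9-N2 is 2.13 Å long (bond order 0.13), C9-C1 is 1.88 Å long (0.72). For the saddle point the calculation gives a 70.2 kcal/mol barrier in electronic energy above the minimum at the reactant end of the path at B3LYP-D3(BJ)/def2-SVP in the gas phase. A single-point energy on the same geometry yields a 74.6 kcal/mol barrier in electronic energy above the minimum at the reactant end of the path at ωB97M-V/def2-TZVP//B3LYP-D3(BJ)/def2-SVP in the gas phase. Regarding the height, the blind forecast of 48.0 kcal/mol for the barrier in electronic energy above the minimum at the reactant end of the path at B3LYP-D3(BJ)/def2-SVP in the gas phase was 22.2 kcal/mol too low.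

Where on the path does this summit lie? The blind forecast that the transition state would be late does not hold: judged by how far the bond changes have come, the transition state is central.

Beyond the summit the same two contacts of C9 are again what to inspect, now close to the product end. 99% into the stretch of the path in which the bonds change, the electronic energy at B3LYP-D3(BJ)/def2-SVP in the gas phase stands at 35.1 kcal/mol above the minimum at the reactant end of the path; C9-N2 is 1.62 Å long (bond order 0.81), C9-C1 is 2.31 Å long (0.01).

Two questions remain. As to the form of the profile, the blind forecast that the path would run in one stage holds: the path has a single stage. The forecast that C9-C1 would change before C9-N2 along the path has the numbers leaning in its favour: the bond orders put C9-C1 ahead, though the lead is not wide enough on every measure for a firm call.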